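Let us begin at the reactant end of the path, before any bond has started to change. Here is the whole step as drawn: `CN(C)C(=O)[C:2]1=[C:3](C)[N:1](C)[C:7](=[O:9])[C:5]1=[O:4]>>CN(C)C(=O)[C:2](/[C:3](C)=[N:1]/C)=[C:5]=[O:4].[C-:7]#[O+:9]`. As drawn, from left to right, this step is a loss of carbon monoxide from a pyrrole-2,3-dione to an imidoylketene.

What do you have on the left? One molecule, `C[C:3]1=[C:2](C(=O)N(C)C)[C:5](=[O:4])[C:7](=[O:9])[N:1]1C`, built on a five-membered ring of one nitrogen and four carbons. Walk round that ring with me. N1 carries a methyl group and is bonded to C7 and to C3. C7 is a carbonyl carbon, double-bonded to O9, and its other ring neighbour is C5. C5 is a carbonyl carbon as well, double-bonded to O4, and its other ring neighbour is C2. The two carbonyl groups are therefore neighbours in the ring, joined by C7-C5. C2 and C3 complete the ring and are joined by a double bond. What sits on those two atoms? C3 carries a methyl group, and C2 carries a dimethylamide group, attached through that group's carbonyl carbon.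

And on the right? You find two molecules, `C/N=C(\C)C(=C=O)C(=O)N(C)C` and `[C-:7]#[O+:9]`. The carbon monoxide consists of C7 and O9 alone. The ketene holds every other atom, and no ring remains in it.

Which bonds must go? Two bonds break, and both of them end at C7: N1-C7 breaks, and C7-C5 breaks. No two atoms that were apart in the reactant become bonded in this step. What happens to the bonds around the opened ring? N1-C3 rises to a double bond, which gives the imine unit of the product. C2-C3 drops to a single bond. C5-C2 rises to a double bond, and C7-O9 rises to a triple bond in the departing carbon monoxide. C5 now stands as the central carbon of the ketene, between C2 and O4. N1 keeps its methyl group and C3 keeps its methyl group, so the imine unit carries a methyl group at each end. And C2? It keeps the dimethylamide group, and it now bears the imine carbon C3 as well as its double bond to C5.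

Energies are electronic, at B3LYP-D3(BJ)/def2-SVP in the gas phase, counted from the minimum at the reactant end of the path; how far a bond has come means the share made of its change in Wiberg bond order between the path's two ends. 49.9 kcal/mol is the barrier, +41.1 kcal/mol the reaction energy. The saddle point has N1-C7 at 2.12 Å (bond order 0.30) and C7-C5 at 2.38 Å (bond order 0.18). The 227 steps of its class, computed alike, have a median of 74% for how far the two breaking bonds have come at the saddle point, and eight of ten lie between 71% and 77%; here it is 77% on the mean: this step lies at the upper edge of that span, within a point of its end. Up to a reaction energy of +38.0 kcal/mol, their median, these steps make up the less uphill half, with saddle points at a median of 73%; the other half at 76%: in this class the bonds have come less far at the saddle points of the less uphill steps; this step is of the more uphill half. Taken class by class, 167 classes computed alike: the classes' saddle points lie at a median of 26% in the third with the most downhill median reaction energies (-107.9 kcal/mol to -35.0 kcal/mol), 39% in the middle third, 51% in the third at the uphill end (-7.8 kcal/mol to +38.4 kcal/mol); this step's class, at +38.0 kcal/mol, belongs to the last third; for related steps textbooks know this direction, the more downhill the earlier the saddle point, as the Hammond postulate. Eight of ten or more of the steps of this step's class keep within 3 points of its median; allow for as much on a next step of the class; less far the less uphill that next step is. With the geometries unchanged, a better level, ωB97M-V/def2-TZVP, gives this step a reaction energy of +32.8 kcal/mol. At ωB97M-V/def2-TZVP the median reaction energy for this step's class would be about +29 kcal/mol in place of +38.0 kcal/mol.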